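The forecaster has the structures in front of it, together with the bonds that change, the level and the medium, and it has none of the calculation's numbers. Let us start where it starts, with the step as drawn: `C[C@H:7]1[C:3](c2ccccc2)=[CH:8][CH2:4][S:6]1(=O)=O>>C/[CH:7]=[C:3](\c1ccccc1)[CH:8]=[CH2:4].O=[S:6]=O`. As drawn, from left to right, this step is a cheletropic loss of sulfur dioxide from a 3-sulfolene to a diene.

We read the left side aloud. The ring has five atoms: S6, C7, C3, C8 and C4. S6 carries two doubly bonded oxygens, C7 carries a methyl group and a hydrogen, C3 carries a phenyl group, and C3-C8 is the ring double bond. On the right side S6 stands apart with both oxygens as sulfur dioxide. The open chain keeps the methyl group on C7 and the phenyl group on C3, and C4 is now a methylene end. Reading across the arrow, C7-S6 and C4-S6 break. C7-C3 rises to a double bond, C8-C4 rises to a double bond, and C3-C8 drops to a single bond.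

Now the forecaster's thinking, as far as we can follow it on the board. The forecaster reasoned that the methyl group on C7 would make its bond to sulfur the weaker and more polarizable of the two. It expected C7-S6 to be the more stretched bond at the transition state, with C4-S6 stretched less. The forecaster assumed that both bonds would need to lengthen a good way from their starting values before diene character could carry the fragmentation. It pictured the old bonds and the new ones as evenly advanced, and it concluded that the transition state should be central. For the height, the forecaster reasoned that the phenyl group on C3 would lower the energy of the developing pi system, and that the methyl group would help as well. It judged the barrier from that alkyl and aryl help.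

Let us keep those guesses on the left of the board and fill in the right from the calculation. The path has a single stage, and the saddle point on it has a single imaginary frequency of 293i cm-1.

We begin with the two carbon-sulfur bonds in the starting ring, where the optimised structure has C7-S6 measuring 1.86 Å at the reactant end of the path and C4-S6 measuring 1.84 Å. Moving to the saddle point, we mark C7-S6 measuring 2.20 Å at the transition state. The forecast of 2.45 Å for C7-S6 is 0.25 Å longer than the calculated value. The other breaking bond shows C4-S6 measuring 2.39 Å. The forecast of 2.30 Å for C4-S6 is 0.09 Å shorter than the calculated value and counts as a hit. Put side by side on the board, C4-S6 at the transition state, 2.39 Å, is longer than C7-S6, 2.20 Å. The blind forecast that C7-S6 would be the more stretched bond does not hold.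

Next, how far have the bonds come? Charges are IAO charges and bond orders are Wiberg bond orders in the IAO basis, at B3LYP-D3(BJ)/def2-SVP. The two breaking bonds carry a bond order of 0.40 for C7-S6 at the transition state and a bond order of 0.31 for C4-S6. In the carbon chain that becomes the diene we write down a bond order of 1.28 for C7-C3, a bond order of 1.42 for C8-C4 and a bond order of 1.45 for C3-C8. Sulfur, for its part, carries 1.90 e on S6 at the reactant end of the path and then 1.52 e on S6 at the transition state. We look at the motion over the saddle point: C7-S6 makes up 40% of the stretching of the two breaking bonds in the imaginary mode, and C4-S6 makes up 60% of the stretching of the two breaking bonds in the imaginary mode. Tallying the breaking bonds on the board, C7-S6 has made 48% of its change in bond order at the transition state, and C4-S6 has made 60% of its change in bond order. On average the two breaking bonds stand at 54% of their change in bond order. The blind forecast that the transition state would be central holds: the saddle point is central.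

That leaves the energies. Energies are given in enthalpy at ωB97M-V/def2-TZVP//B3LYP-D3(BJ)/def2-SVP in the gas phase, unless something else is named, and a barrier is counted from the minimum at the reactant end of the path. Across the step the calculation has a 14.2 kcal/mol reaction energy in enthalpy between the minima at the two ends of the path at ωB97M-V/def2-TZVP//B3LYP-D3(BJ)/def2-SVP in the gas phase. And how high is the saddle point? On the geometries optimised at B3LYP-D3(BJ)/def2-SVP, the saddle point's and those of the minima on both sides, the barrier in enthalpy above the minimum at the reactant end of the path in the gas phase comes to 18.1 kcal/mol at B3LYP-D3(BJ)/def2-SVP, 29.5 kcal/mol at M06-2X/def2-TZVP, 25.1 kcal/mol at PBE0-D3(BJ)/def2-SVP, 31.3 kcal/mol at ωB97X-D/def2-TZVP and 31.2 kcal/mol at ωB97M-V/def2-TZVP. The blind forecast of 31.0 kcal/mol for the barrier in enthalpy above the minimum at the reactant end of the path at ωB97M-V/def2-TZVP//B3LYP-D3(BJ)/def2-SVP in the gas phase lies 0.2 kcal/mol under the calculated value and counts as a hit.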